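`CC(C)[N-:1]/[N+:3](C)=[N:8]/C.Cl[C:7]#[CH:4]>>CC(C)[N:1]1[N:3](C)[N:8](C)[C:7](Cl)=[CH:4]1`

`C/[N:8]=[N+:3](\C)[N-:1]c1ccccc1.Cl[C:7]#[CH:4]>>C[N:8]1[N:3](C)[N:1](c2ccccc2)[CH:4]=[C:7]1Cl`

The pair shown is made of two reactions of a single class: from left to right as drawn, a 1,3-dipolar cycloaddition of an azimine to an alkyne each time.

A single group separates the two reactions: N1 carries an isopropyl group in the isopropyl member and a phenyl group in the phenyl member. On the left-hand side of each stand two molecules. One is an azimine, an open chain of three nitrogens, N1, N3 and N8, with a methyl group on each of N3 and N8, a negative formal charge on N1, a positive formal charge on N3 and a double bond between N3 and N8. The other is an alkyne with chlorine on C7 and hydrogen on C4. On the right-hand side stands one neutral molecule, a ring of five atoms in the sequence N1, N3, N8, C7, C4. Two bonds form, N8-C7 and N1-C4, and these close the ring. N8-N3 drops to a single bond, and C7-C4, triple on the left, is a double bond on the right. The formal charges on N1 and N3 are gone. The varied group sits directly on N1, an atom whose bonds change: on the left at the charged end of the chain, on the right on a ring nitrogen bonded to C4.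

Lower means more negative or less positive, and a lower member is named only where the two differ by more than 1.0 kcal/mol; the reaction energies compared are electronic ones, for the gas phase; the structures of reactants and products were optimised once, at B3LYP-D3(BJ)/def2-SVP, and both levels use them; either member's reaction energy is a difference between the separate, relaxed molecules of the two sides: right-hand side less left-hand side. The isopropyl member has a reaction energy of -61.6 kcal/mol at B3LYP-D3(BJ)/def2-SVP, the phenyl member one of -61.5 kcal/mol; neither is named as the lower, since 0.1 kcal/mol is too close to call. At ωB97M-V/def2-TZVP the reaction energy of the isopropyl member is -61.1 kcal/mol and that of the phenyl member -63.2 kcal/mol; the two differ by 2.1 kcal/mol, with the phenyl member the lower. The difference, the phenyl member's reaction energy less the isopropyl member's, is itself a reaction energy: that of a formal exchange, the phenyl member's reaction run forwards and the isopropyl member's run backwards. The isopropyl member's reaction energy shifts by +0.5 kcal/mol between B3LYP-D3(BJ)/def2-SVP and ωB97M-V/def2-TZVP; the phenyl member's shifts by -1.7 kcal/mol; with its sign, the difference is +0.1 kcal/mol before and -2.1 kcal/mol after the change, 2.2 kcal/mol apart. For this class the count runs over 570 pairs, which draw on 377 reactions: 1.1 kcal/mol is the median size of a difference's change, 1.6 kcal/mol that of a reaction energy's shift; in eight pairs out of ten the change is 2.0 kcal/mol or less; ranking is possible at B3LYP-D3(BJ)/def2-SVP for 447 pairs: at ωB97M-V/def2-TZVP the ranking comes out the same in 417, opposite in 1, too close to call in 29; this pair was itself counted. On a further pair from this class, carry the difference at B3LYP-D3(BJ)/def2-SVP over unchanged; eight times out of ten the difference at ωB97M-V/def2-TZVP lies within 2.0 kcal/mol of that; the lower member stays the lower in 417 of 447 pairs that can be ranked; for a single reaction energy the median shift is 1.6 kcal/mol, above the difference's 1.1 kcal/mol yet under two times that; agreement between the two settings is counted; the accuracy of either level is a separate matter. This pair's own difference changes by 2.2 kcal/mol between the two settings, outside the rule's 2.0 kcal/mol; no ranking can be given at B3LYP-D3(BJ)/def2-SVP; at ωB97M-V/def2-TZVP the phenyl member is the lower.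

How often such an estimate holds was counted on some computed cases of the class; for further cases it may hold less often.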